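`CC(C)C[C@:4]1(C(F)(F)F)[CH2:1][C:9](=O)[O:5]1`

Look at the ring carbon that carries the substituents. C4 has no hydrogen on it: its four bonds go to an isobutyl group, a trifluoromethyl group, the ring oxygen O5 and the ring methylene C1. C1 is a plain methylene with two hydrogens, and its other neighbour is the carbonyl carbon C9. C9 holds a carbonyl oxygen outside the ring and is also bonded to O5, so C9 and O5 form the ester link of a lactone. Walk round from C4 through C1, C9 and O5 and you arrive back at C4: a ring of four atoms.

With its labels, the reaction is `CC(C)C[C@:4]1(C(F)(F)F)[CH2:1][C:9](=O)[O:5]1>>CC(C)C[C:4](C(F)(F)F)=[CH2:1].O=[C:9]=[O:5]`.

Carbon dioxide, `O=[C:9]=[O:5]`, leaves with C9, O5 and the carbonyl oxygen. The alkene `[CH2:1]=[C:4](CC(C)C)C(F)(F)F` keeps C1 and C4, with the isobutyl and trifluoromethyl groups still on C4 and with C1 as its methylene end. Counting bonds gives the change. Two ring bonds break: C1-C9 and C4-O5. The remaining two ring bonds stay in place: C1-C4 rises to a double bond, and O5-C9 rises to a double bond as well. The ring therefore splits into two pairs of atoms, C1 with C4 and C9 with O5. As drawn, C1 keeps both its hydrogens, and no bond inside the isobutyl or trifluoromethyl groups changes. One molecule goes in, two come out, and no reagent stands on either side of the arrow. The stereocentre at C4 is gone in the alkene, where C4 has three neighbours. How high is the barrier to this fragmentation?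

Energies are electronic, at B3LYP-D3(BJ)/def2-SVP; the barrier is counted from the minimum at the reactant end of the path; each number in a solvent rests on single points at the gas-phase geometries and is set against the gas phase; 0.5 kcal/mol or less counts as about the same.

For this step the calculation finds a barrier of 39.0 kcal/mol in the gas phase.

For acetonitrile, the conductor-like model lowers the barrier by 1.5 kcal/mol; SMD lowers it by 1.2 kcal/mol.

For toluene, the conductor-like model lowers the barrier by 0.8 kcal/mol; SMD lowers it by 0.6 kcal/mol.

Acetonitrile leaves the barrier 0.7 kcal/mol below where toluene leaves it, both in the conductor-like model.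

By charge is meant the IAO charge.

The labelled atoms are C1, the ring methylene; C4, the ring carbon with the isobutyl and trifluoromethyl groups; C9, the carbonyl carbon; and O5, the ring oxygen; at them C1-C9 and C4-O5 break, while C1-C4 and O5-C9 rise to double bonds.

At the transition state the labelled atoms bear 0.27 e more charge, signs aside, than at the reactant end of the path.

Take 100 steps computed alike whose labelled atoms bear over 0.10 e more charge, signs aside, at the transition state: acetonitrile in the conductor-like model lowers the barrier in 64 of them, leaves it about the same in 20 and raises it in 16; this step is among the 64 with the lower barrier; in SMD acetonitrile lowers this step's barrier.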